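In `COC(=O)c1ccc([C@H:5]2[CH:7]=[CH:6][CH2:3]2)cc1>>COC(=O)c1ccc(/[CH:5]=[CH:7]\[CH:6]=[CH2:3])cc1` one bond has to be broken, C5-C3, no new connection between atoms has to be made, and C5-C7, C6-C3 and C7-C6 change their order. The step drawn here, read from left to right, is an electrocyclic ring opening of a cyclobutene. The reactant is a methyl benzoate whose benzene ring bears, para to the ester group, a four-membered carbocycle made of C5, C7, C6 and C3. C5 is the ring atom joined to the benzene ring; it also carries one hydrogen and is bonded to C7 and C3 within the four-membered ring. It is the one stereocentre of the reactant, drawn with a single configuration. C7 and C6 are the two alkene carbons of the four-membered ring, each with one hydrogen, and the ring's double bond joins them. C3 is a methylene carbon, bonded to C6 and C5. The aryl group on C5 is the only substituent on the reacting atoms other than hydrogen; the ester group is attached to none of them. C5-C3 breaks, and the four-membered ring opens. C5-C7 rises to a double bond, C6-C3 rises to a double bond, and C7-C6 drops to a single bond. The product carries an open chain of four carbons with two double bonds: C5 now bears the aryl group and one hydrogen and is a stereocentre no more, C3 is a methylene end, and across C5-C7 the aryl group and C6 are drawn cis. Geometries from B3LYP-D3(BJ)/def2-SVP; on them electronic energies in the gas phase, barriers from the reactant at its lowest located minimum. Between B3LYP/def2-SVP and B3LYP-D3(BJ)/def2-SVP this step's barrier moves by -0.9 kcal/mol: from 35.7 kcal/mol to 34.8 kcal/mol. Over 208 steps of the class, computed alike, that change has a median of -0.7 kcal/mol; its middle eight tenths run from -1.0 kcal/mol to +0.1 kcal/mol: this step lies inside that span. For a next step of this class computed alike: add the class's median to the barrier at B3LYP/def2-SVP and allow for 0.8 kcal/mol: so near the sum came to the barrier at B3LYP-D3(BJ)/def2-SVP in eight of ten or more of these steps. For this step the sum is 35.0 kcal/mol and the barrier at B3LYP-D3(BJ)/def2-SVP 34.8 kcal/mol: 0.2 kcal/mol apart, within the allowance.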